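Which bonds, named by their atom labels, have to be made and which broken in `c1ccc([C:5]#[N+:4][CH2-:2])cc1.FC(F)(F)OC[C:3]#[CH:9]>>FC(F)(F)OC[C:3]1=[CH:9][C:5](c2ccccc2)=[N:4][CH2:2]1`?

The step drawn here, read from left to right, is a 1,3-dipolar cycloaddition of a nitrile ylide to an alkyne.

Two bonds form: C5-C9 and C2-C3. No pair of atoms bonded on the left of the arrow stands unbonded on the right, and in that sense nothing breaks outright. C9-C3 is drawn as a triple bond in the alkyne and as a double bond in the product. The carbon-nitrogen bond at the phenyl-bearing carbon is drawn triple in the ylide and double in the product.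

What is the first molecule? `c1ccc([C:5]#[N+:4][CH2-:2])cc1` is the ylide, a chain of three heavy atoms: C5, N4 and C2. C5 carries a phenyl ring. N4, in the middle, bears a formal positive charge. C2 is a methylene end with two hydrogens and bears the formal negative charge.

What is its partner? `FC(F)(F)OC[C:3]#[CH:9]` is a terminal alkyne. C9 carries one hydrogen. C3 carries a methylene group bound to an oxygen atom, and that oxygen carries a trifluoromethyl group.

What comes out? `FC(F)(F)OC[C:3]1=[CH:9][C:5](c2ccccc2)=[N:4][CH2:2]1` is a neutral molecule with a five-membered ring of four carbons and one nitrogen, read round as C2, C3, C9, C5 and N4.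

Which ends meet? The new bond C5-C9 joins the phenyl-bearing carbon of the ylide to the hydrogen-bearing carbon of the alkyne. The new bond C2-C3 joins the methylene end of the ylide to the alkyne carbon with the oxygen-bearing side chain.

All energies are electronic energies in the gas phase; one set of geometries, optimised at B3LYP-D3(BJ)/def2-SVP, serves both levels; reaction energies are differences between the separate, relaxed molecules of the two sides.

This step's reaction energy is -96.7 kcal/mol at B3LYP-D3(BJ)/def2-SVP and -90.4 kcal/mol at B3LYP-D3(BJ)/def2-TZVP: a shift of +6.3 kcal/mol.

Within the class, over 296 counted steps, the median shift is +5.6 kcal/mol, with eight of ten between +5.1 kcal/mol and +6.4 kcal/mol; this step is among those counted and lies inside that span.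

For a further step of this class, the estimate of the reaction energy at B3LYP-D3(BJ)/def2-TZVP is the value at B3LYP-D3(BJ)/def2-SVP plus 5.6 kcal/mol, give or take 0.8 kcal/mol, as far as that span reaches from the median; what the margin covers is the shift's spread among the counted steps, not the error of either level.

Worked on this step, -96.7 kcal/mol plus 5.6 kcal/mol makes -91.1 kcal/mol; the calculation at B3LYP-D3(BJ)/def2-TZVP has -90.4 kcal/mol, 0.7 kcal/mol away, inside the margin. This step's reaction energy is better taken from ωB97M-V/def2-TZVP, which on the same geometries gives -99.1 kcal/mol.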